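`C[N+:4]([B-:8](F)(F)[CH2:7][C:3](c1cccc(C#N)c1)=[CH2:1])=[CH2:5]`

The ring comes first. At the saddle point the reacting atoms form a ring of six, C1, C3, C7, B8, N4 and C5, in a boat. Now the drawing, which tells me what those atoms do: `C[N+:4]([B-:8](F)(F)[CH2:7][C:3](c1cccc(C#N)c1)=[CH2:1])=[CH2:5]>>C[N:4]([B:8](F)F)[CH2:5][CH2:1][C:3](c1cccc(C#N)c1)=[CH2:7]`

As drawn, from left to right, this step is a transfer of the allyl group from boron to the imine carbon within the adduct of an allylborane with an imine, over a ring of six, giving an aminoborane.

I read the left side. B8 carries two fluorines, N4 and the methylene C7, and it bears the formal minus charge. N4 bears the formal plus charge, and it carries a methyl group and a double bond to the methylene end C5. C7 is joined to C3. C3 carries the aryl ring with its cyano group and a double bond to the methylene end C1.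

Now the right side. C1 and C5 are bonded there, so C1-C5 forms. C7 no longer touches boron, so C7-B8 breaks. C3-C7 rises to a double bond. C1-C3 drops to a single bond, and N4-C5 drops to a single bond. Both formal charges are gone.

That settles the bookkeeping. Energy is what remains. I have one set of geometries: the saddle point and the minima on both sides were optimised at B3LYP-D3(BJ)/def2-SVP. The levels PBE0-D3(BJ)/def2-SVP and ωB97X-D/def2-SVP are single points on those geometries. What does each change of level do to the barrier? How high is the barrier at each level? Where does the product lie?

The setting, unless another is named: electronic energy, B3LYP-D3(BJ)/def2-SVP, the gas phase, with a barrier measured from the reactant at its lowest located minimum.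

I take the shifts first, one level at a time. From B3LYP-D3(BJ)/def2-SVP to PBE0-D3(BJ)/def2-SVP//B3LYP-D3(BJ)/def2-SVP the barrier, counted from the reactant at its lowest located minimum, falls by 1.5 kcal/mol; both barriers are in electronic energy in the gas phase. I note that and turn to the remaining level. From B3LYP-D3(BJ)/def2-SVP to ωB97X-D/def2-SVP//B3LYP-D3(BJ)/def2-SVP the barrier, counted from the reactant at its lowest located minimum, rises by 2.8 kcal/mol; both barriers are in electronic energy in the gas phase.

Now the barriers, in the same order, opening with the level of the geometry. The step has a barrier of 13.6 kcal/mol at B3LYP-D3(BJ)/def2-SVP in the gas phase, in electronic energy, above the reactant at its lowest located minimum. Next comes a barrier of 12.1 kcal/mol at PBE0-D3(BJ)/def2-SVP//B3LYP-D3(BJ)/def2-SVP in the gas phase, in electronic energy, above the reactant at its lowest located minimum. The list closes with a barrier of 16.4 kcal/mol at ωB97X-D/def2-SVP//B3LYP-D3(BJ)/def2-SVP in the gas phase, in electronic energy, above the reactant at its lowest located minimum.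

One question is still open: the product. For the whole step I write down a reaction energy of -24.0 kcal/mol at B3LYP-D3(BJ)/def2-SVP in the gas phase, in electronic energy, between the reactant and the product, each at its lowest located minimum. Beside it I set a reaction energy of -25.2 kcal/mol at PBE0-D3(BJ)/def2-SVP//B3LYP-D3(BJ)/def2-SVP in the gas phase, in electronic energy, between the reactant and the product, each at its lowest located minimum. The third entry is a reaction energy of -25.9 kcal/mol at ωB97X-D/def2-SVP//B3LYP-D3(BJ)/def2-SVP in the gas phase, in electronic energy, between the reactant and the product, each at its lowest located minimum.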